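Start with the drawing, `[H]/N=[CH:9]/[CH2:4][OH:1]>>[O:1]=[CH2:4].N=[CH2:9]`, and ask what sits on the reacting atoms. On the left you have an open chain of four non-hydrogen atoms, and every atom in it is neutral as drawn. C4 is a methylene carbon carrying the hydroxyl group, which is O1 with its hydrogen H1. Next to it stands C9, the carbon of an imine: it bears one hydrogen of its own and a double bond to a nitrogen, and that nitrogen bears one hydrogen. In this step, as in every member of its class, a carbon-hydrogen bond forms, a carbon-carbon bond breaks, a hydrogen-oxygen bond breaks and a carbon-oxygen single bond becomes a double bond; the members are steps that start from one molecule, all from two public data sets and recomputed here. In the steps of one class the same bonds change and the same ones share an atom; the members have at most 10 non-hydrogen atoms. Now read the step by its labels. Which bonds are lost? At the hydroxyl group, O1-H1 breaks. Between the methylene carbon and the imine carbon, C4-C9 breaks, and this bond is the one link between the two halves of the chain. Which atoms take part? There are four of them, C4, O1, H1 and C9, and at the saddle point these reacting atoms form a ring of four atoms. What is new on the right? Two molecules stand there: formaldehyde, where C4-O1 rises to a double bond, and methanimine, where the new bond C9-H1 gives C9 a second hydrogen. The two barriers are taken from the minimum at the reactant end of the path; one level serves throughout, B3LYP-D3(BJ)/def2-SVP, for geometries and harmonic frequencies too; free energies are for an ideal gas at 1 atm, 298.15 K; in this class one molecule passes through the saddle point. Zero-point energy, thermal enthalpy and entropy all change on the way up; the first two changes, and minus the temperature times the third, make the electronic barrier a free energy of activation. In free energy the barrier of this step reads 90.2 kcal/mol, in electronic energy 95.9 kcal/mol: they differ by the correction, -5.7 kcal/mol. One molecule keeps its translation and nearly all its rotation: the entropy term alone comes to -0.2 kcal/mol. Counted over 191 of the class's steps, the correction has a median of -5.2 kcal/mol; the middle four fifths reach from -6.4 kcal/mol to -3.9 kcal/mol; the step told here lies inside that range. To estimate a further step of this class, take 5.2 kcal/mol off its electronic barrier and expect to be within 1.3 kcal/mol, as for at least four in five counted steps. Here: 95.9 kcal/mol less 5.2 kcal/mol leaves 90.7 kcal/mol, against 90.2 kcal/mol computed: 0.5 kcal/mol apart, inside the margin.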